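What happens to the atoms in this step, and how high is its barrier?

Start with the groups on the reacting atoms in `c1cncc([C:3](COC/[CH:5]=[CH:1]/[CH:9]=[CH2:8])=[CH2:2])c1>>c1cncc([C@:3]23COC[C@H:5]2[CH:1]=[CH:9][CH2:8][CH2:2]3)c1`. C3 bears the pyridine ring, attached through a carbon separated from the ring nitrogen by one ring carbon, and it is doubly bonded to the terminal methylene carbon C2. C3 also bears a methylene of the tether. That methylene is joined to the ether oxygen, and a second methylene on the other side of the oxygen leads to C5. C5 carries one hydrogen and is doubly bonded to C1. C1 is singly bonded to C9, and C9 is doubly bonded to the terminal methylene carbon C8, so C5, C1, C9 and C8 make up a conjugated diene. The diene and the alkene stand in one molecule, linked by a tether of three atoms.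

As drawn, from left to right, this step is an intramolecular Diels-Alder reaction.

Two bonds form: C8-C2 forms between the two methylene ends, and C5-C3 forms between the two carbons that carry the tether. Within the old diene, C9-C1 rises to a double bond, C8-C9 drops to a single bond, and C1-C5 drops to a single bond. C2-C3 drops to a single bond as well. The pyridine ring and the ether oxygen take part in none of these changes.

The product is bicyclic: a six-membered all-carbon ring with one double bond is fused to a five-membered ring that holds the ether oxygen. The two rings share the new bond C5-C3. C3 now bears the pyridine ring, a tether methylene, C2 and C5, and C5 bears one hydrogen, the other tether methylene, C1 and C3.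

Barriers from the reactant at its lowest located minimum, in electronic energy, in the gas phase, on geometries optimised at B3LYP-D3(BJ)/def2-SVP.

This step's barrier is 25.7 kcal/mol at M06-2X/def2-TZVP and 26.3 kcal/mol at ωB97M-V/def2-TZVP: it moves by +0.6 kcal/mol.

The 329 steps of its class computed alike show +0.2 kcal/mol in the median for that change, eight of ten between -0.2 kcal/mol and +0.7 kcal/mol: this step lies inside that span.

Between M06-2X/def2-TZVP and ωB97M-V/def2-TZVP the class's median move is small, +0.2 kcal/mol: on a next step of this class computed alike it is the allowance that counts: 0.5 kcal/mol around the barrier at M06-2X/def2-TZVP with the median added, as in eight of ten or more of these steps.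

For this step too the sum came within the allowance: 25.9 kcal/mol, 0.4 kcal/mol from its barrier at ωB97M-V/def2-TZVP.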